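How high is the barrier of the step `[H]/[N:9]=[CH:3]/[CH:7]=[CH2:5].C[CH:1]=[CH2:8]>>C[CH:1]1[CH2:8][NH:9][CH:3]2[CH2:5][CH:7]12` at each level of theory applied to its structures?

At the saddle point the reacting atoms form a ring of six atoms, and all the bonds that change lie among them. These atoms come from two molecules. The molecule `[H]/[N:9]=[CH:3]/[CH:7]=[CH2:5]` supplies N9, C3, C7 and C5 in a chain, with a double bond between N9 and C3 and another between C7 and C5. The molecule `[CH2:8]=[CH:1]C` supplies C1 and C8, joined by a double bond, and C1 carries the methyl group. Three bonds form: C1-C7, C3-C5 and C8-N9. In the same step C7-C5, C3-N9 and C1-C8 each drop to a single bond. The product `C[CH:1]1[CH2:8][NH:9][CH:3]2[CH2:5][CH:7]12` has a three-membered ring of C3, C5 and C7 and a five-membered ring of C1, C8, N9, C3 and C7, and the two rings share C3 and C7.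

The saddle point and the minima on both sides were optimised at B3LYP-D3(BJ)/def2-SVP, and every other level is a single point on those structures. What barrier does the geometry's own level give, what do the other levels give, and how far does each stand from the geometry's own value?

Barriers are counted from the separated molecules; unless something else is named they are given in electronic energy, in the gas phase, at B3LYP-D3(BJ)/def2-SVP. For the optimised saddle point the calculation finds a 46.1 kcal/mol barrier in electronic energy above the separated molecules at B3LYP-D3(BJ)/def2-SVP in the gas phase. Taking the other levels in turn, the first single point returns a 52.6 kcal/mol barrier in electronic energy above the separated molecules at B3LYP/def2-SVP//B3LYP-D3(BJ)/def2-SVP in the gas phase. Next comes a 52.4 kcal/mol barrier in electronic energy above the separated molecules at M06-2X/def2-TZVP//B3LYP-D3(BJ)/def2-SVP in the gas phase. The remaining single point yields a 53.8 kcal/mol barrier in electronic energy above the separated molecules at ωB97M-V/def2-TZVP//B3LYP-D3(BJ)/def2-SVP in the gas phase.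

Now the shifts, in the same order of levels. For the first single point, set against B3LYP-D3(BJ)/def2-SVP, B3LYP/def2-SVP//B3LYP-D3(BJ)/def2-SVP raises the barrier, counted from the separated molecules, by 6.5 kcal/mol, both in electronic energy in the gas phase. For the second, set against B3LYP-D3(BJ)/def2-SVP, M06-2X/def2-TZVP//B3LYP-D3(BJ)/def2-SVP raises the barrier, counted from the separated molecules, by 6.3 kcal/mol, both in electronic energy in the gas phase. For the third, set against B3LYP-D3(BJ)/def2-SVP, ωB97M-V/def2-TZVP//B3LYP-D3(BJ)/def2-SVP raises the barrier, counted from the separated molecules, by 7.7 kcal/mol, both in electronic energy in the gas phase.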